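`COC[C:5]#[N+:1][N-:9][CH:7]=[CH2:8]`

C5-C8, C5-N1, C7-C8 and N9-C7: which of these have to be made and which have to be broken in `COC[C:5]#[N+:1][N-:9][CH:7]=[CH2:8]>>COC[C:5]1=[N:1][N:9]=[CH:7][CH2:8]1`? The step drawn here, read from left to right, is a 1,5-electrocyclisation of an N-vinyl nitrile imine.

What is the reactant? It is an open chain with five reacting atoms: C5, N1, N9, C7 and C8. C5 is triply bonded to N1, and N1 carries a formal positive charge. N9 carries a formal negative charge and stands between N1 and C7, with a single bond drawn to each. C7 is doubly bonded to C8.

What sits at these atoms? C5 bears a methoxymethyl group, a methylene joined through oxygen to a methyl group. C7 bears one hydrogen. C8 bears two hydrogens and is the methylene end of the chain. Neither nitrogen bears a hydrogen.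

Which bonds change, and how? C5-C8 forms, and it joins the two ends of the reacting chain. No bond breaks outright. C5-N1 goes from a triple bond to a double bond. C7-C8 drops to a single bond. N9-C7 rises to a double bond. N9-N1 is drawn single on both sides.

What is new in the product? C5-C8 closes a five-membered ring of three carbons and two bonded nitrogens. C8 is now a ring methylene between C5 and C7, and the product carries no formal charge.

Electronic energies in the gas phase, barriers from the reactant at its lowest located minimum; both levels on geometries from B3LYP-D3(BJ)/def2-SVP. This step's barrier is 17.2 kcal/mol at M06-2X/def2-TZVP and 13.3 kcal/mol at ωB97M-V/def2-TZVP: it moves by -3.9 kcal/mol. Of its class 100 steps are computed alike: for them that move has a median of -4.1 kcal/mol, and eight of ten lie between -5.1 kcal/mol and -3.7 kcal/mol: this step lies inside that span. Add the class's median to a barrier at M06-2X/def2-TZVP: in eight of ten or more of these steps the sum lay within 1.0 kcal/mol of the barrier at ωB97M-V/def2-TZVP; on a next step of the class allow for as much. For this step the sum is 13.1 kcal/mol and the barrier at ωB97M-V/def2-TZVP 13.3 kcal/mol: 0.2 kcal/mol apart, within the allowance; without the median added the miss is 3.9 kcal/mol; this step is itself among the 100 steps counted.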